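The question is what has to happen, bond by bond, for the azido group on this oxazole ring to close up as drawn in `c1c[n:4][c:6]([N:8]=[N+:1]=[N-:9])o1>>c1c[n:4]2[n:9][n:1][n:8][c:6]2o1`, and how high the barrier to that closure is.

One bond has to be made, N4-N9, and no bond has to be broken outright; the remaining changes are changes of bond order at the atoms around the new link. The reactant has one five-membered ring, with one oxygen, one nitrogen and three carbons. N4 is the ring nitrogen, and C6 is the ring carbon between N4 and the oxygen. C6 carries the azido group, an open chain with N8 attached to C6, N1 in the centre bearing a formal plus charge, and N9 at the end bearing a formal minus charge. Counting from N4 through C6, N8 and N1 to N9 gives a chain of five atoms, so bonding its two ends closes a ring. The product has two five-membered rings that share one edge. N4 and C6 are the two atoms of that edge.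

In a Kekulé drawing of the reactant, C6-N4 is a double bond, and in the product it drops to a single bond. C6-N8 is single in the reactant and rises to a double bond in the product. N8-N1 drops from a double bond to a single bond, while N1-N9 stays a double bond in the Kekulé drawings and changes only in its computed bond order. The formal charges on N1 and N9 are gone in the product, which is drawn with no formal charges. The oxygen and the two ring carbons bearing hydrogen stand outside these changes. No atom enters or leaves: one molecule goes in, and one isomer comes out. How high is the climb to the saddle point between these two structures?

Energies are electronic, at B3LYP-D3(BJ)/def2-SVP; the barrier is counted from the minimum at the reactant end of the path; each number in a solvent rests on single points at the gas-phase geometries and is set against the gas phase; 0.5 kcal/mol or less counts as about the same. The calculation finds a barrier of 29.5 kcal/mol in the gas phase for this ring closure. With the conductor-like model, acetonitrile lowers the barrier by 1.0 kcal/mol; toluene lowers it by 0.5 kcal/mol: the second counts as about the same as in the gas phase. With SMD, acetonitrile lowers the barrier by 2.0 kcal/mol; toluene lowers it by 1.3 kcal/mol. For acetonitrile SMD leaves the barrier 1.0 kcal/mol below the conductor-like model's, the larger of the two gaps between the models. The charges are IAO charges. The labelled atoms are the ring atoms N4 and C6 and the azido nitrogens N8, N1 and N9, and at them N4-N9 forms, C6-N8 rises to a double bond, C6-N4 and N8-N1 drop to single bonds and N1-N9 changes only in its computed bond order. At the transition state the labelled atoms bear 0.39 e less charge, signs aside, than at the reactant end of the path. Take the 7,221 steps computed alike whose labelled atoms bear over 0.10 e less charge, signs aside, at the transition state: in every 100 of them acetonitrile in the conductor-like model lowers the barrier in 31, leaves it about the same in 37 and raises it in 32; this step is among the 31 with the lower barrier; in SMD acetonitrile lowers this step's barrier.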